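`CN1[CH2:7][C:4](OC(F)(F)F)=[C:8](C)[CH2:1]1`

How does this ring lose dihydrogen, and how high is the climb?

Let us take it patiently and begin with what the drawing tells us. The ring has five atoms: the nitrogen, C7, C4, C8 and C1. The nitrogen carries a methyl group and is bonded to both C7 and C1, the two carbons that hold the hydrogens we care about, H7 on C7 and H1 on C1. Next to C7 stands C4, which bears the trifluoromethoxy group through its oxygen. Next to C1 stands C8, which bears a methyl group. C4 and C8 share the one ring double bond. C7 and C1 each hold a second hydrogen as well, and those stay in place.

Here is the step as drawn: `CN1[CH2:7][C:4](OC(F)(F)F)=[C:8](C)[CH2:1]1>>Cn1[cH:7][c:4](OC(F)(F)F)[c:8](C)[cH:1]1.[H][H]`. As drawn, from left to right, this step is a loss of dihydrogen from a five-membered ring (a 1,4-elimination across the ring).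

Reading the two sides, H7-C7 and C1-H1 break and H7-H1 forms. In the drawing, C7-C4 and C8-C1 each rise to a double bond, while C4-C8 drops to a single bond. C7 and C1 are linked through the nitrogen on one side of the ring and through C4 and C8 on the other.

We need two conventions before we walk along the path. Bond orders are Wiberg bond orders in the IAO basis and charges are IAO charges. For the energies, what follows is electronic energy at B3LYP-D3(BJ)/def2-SVP in the gas phase wherever nothing else is named, with each barrier counted from the minimum at the reactant end of the path. The path has a single stage.

Keep your eye on H7 and H1, and on the carbons C7 and C1 that hold them. 26% into the stretch of the path in which the bonds change, the electronic energy at B3LYP-D3(BJ)/def2-SVP in the gas phase stands at 44.7 kcal/mol above the minimum at the reactant end of the path; H7-H1 is 1.27 Å long (bond order 0.25), H7-C7 is 1.41 Å long (0.62), C1-H1 is 1.41 Å long (0.63).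

Where does the transition state lie? The transition state comes at 36% of the stretch of the path in which the bonds change.

How high is it? The path's own figure is a barrier of 47.6 kcal/mol in electronic energy above the minimum at the reactant end of the path at B3LYP-D3(BJ)/def2-SVP in the gas phase. Beside it stands a barrier of 50.0 kcal/mol in electronic energy above the minimum at the reactant end of the path at ωB97M-V/def2-TZVP//B3LYP-D3(BJ)/def2-SVP in the gas phase.

How far have the three drawn bonds travelled at that saddle point? The three forming and breaking bonds have made 46% of their change in bond order at the transition state, on average: by that measure (under 40% early, over 60% late) it is central; where it lies on the way, in per cent of the stretch, is another measure.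

And how do the two breaking bonds stand against each other there? H7-C7 and C1-H1 are about equally far along at the transition state.

Do those two change one after the other, or together? Along the path H7-C7 and C1-H1 change together.

And does the forming bond keep pace with them? Along the path H7-C7 and H7-H1 change together, and along the path C1-H1 and H7-H1 change together.

Now read H7-H1, H7-C7 and C1-H1 once more. 50% into the stretch of the path in which the bonds change, the electronic energy at B3LYP-D3(BJ)/def2-SVP in the gas phase stands at 43.3 kcal/mol above the minimum at the reactant end of the path; H7-H1 is 0.90 Å long (bond order 0.65), H7-C7 is 1.66 Å long (0.26), C1-H1 is 1.65 Å long (0.26). At 50% of that stretch the path is not yet at its end: the energy there lies 37.3 kcal/mol above the minimum at the product end of the path. The calculation gives a 6.0 kcal/mol reaction energy in electronic energy between the minima at the two ends of the path at B3LYP-D3(BJ)/def2-SVP in the gas phase.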